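`CC1(N)[N:5]=[CH:2][CH:7]=[C:1]1C`

Student: When a paper quotes a barrier for this ring closure, how far does the number depend on the level that was used?

Tutor: Let us begin with the bonds. One new bond is made, C1-N5, and as drawn nothing is broken outright. Around it the double bonds are redrawn. C1-C7 drops to a single bond, C2-C7 rises to a double bond, and C2-N5 drops to a single bond. You can read all of this from the labelled reaction, `CC1(N)[N:5]=[CH:2][CH:7]=[C:1]1C>>CC1(N)[N:5]2[CH:2]=[CH:7][C:1]12C`.

Now look at the two molecules. The reactant `C[C:1]1=[CH:7][CH:2]=[N:5]C1(C)N` is a five-membered ring. Going round it you meet N5, C2, C7, C1 and the carbon that carries a methyl group and the amino group. C1 carries a methyl group of its own. N5 and C1 are both bonded to that substituted carbon, so joining them closes a three-membered ring. The same new bond also closes a four-membered ring made of N5, C2, C7 and C1. The product `CC1(N)N2C=CC21C` is therefore bicyclic, and the two small rings share the new bond.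

That is what the drawing tells us, and it leaves questions open. How high is the saddle point between these two minima? What does each of the other levels give for that same climb? How does the energy of the bicyclic product compare with that of the reactant?

Before any energy, the convention: the level is B3LYP-D3(BJ)/def2-SVP in the gas phase and the energies are given in electronic energy, unless something else is named; a barrier is counted from the minimum at the reactant end of the path. The saddle point and the minima on both sides were optimised at this level, and every other level is a single point on those structures.

For the climb itself, the barrier in electronic energy above the minimum at the reactant end of the path in the gas phase, always with the saddle point and the minima on both sides as optimised at B3LYP-D3(BJ)/def2-SVP, comes to 77.0 kcal/mol at B3LYP-D3(BJ)/def2-SVP, 76.5 kcal/mol at B3LYP/def2-SVP, 77.3 kcal/mol at M06-2X/def2-TZVP and 76.5 kcal/mol at ωB97M-V/def2-TZVP.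

Next the energy between the two ends of the path. The geometry's own level yields a reaction energy in electronic energy between the minima at the two ends of the path at B3LYP-D3(BJ)/def2-SVP in the gas phase that comes to 54.3 kcal/mol. Leaving out the dispersion term, one obtains a reaction energy in electronic energy between the minima at the two ends of the path at B3LYP/def2-SVP//B3LYP-D3(BJ)/def2-SVP in the gas phase that comes to 53.3 kcal/mol. The third level in our order returns a reaction energy in electronic energy between the minima at the two ends of the path at M06-2X/def2-TZVP//B3LYP-D3(BJ)/def2-SVP in the gas phase that comes to 50.2 kcal/mol. The fourth delivers a reaction energy in electronic energy between the minima at the two ends of the path at ωB97M-V/def2-TZVP//B3LYP-D3(BJ)/def2-SVP in the gas phase that comes to 51.8 kcal/mol.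

Now your actual question, the shifts of the barrier against the geometry's own level, taken in the same order. To start, going from B3LYP-D3(BJ)/def2-SVP to B3LYP/def2-SVP//B3LYP-D3(BJ)/def2-SVP, in electronic energy in the gas phase, moves the barrier, counted from the minimum at the reactant end of the path, by 0.5 kcal/mol, which counts as about the same. Then, going from B3LYP-D3(BJ)/def2-SVP to M06-2X/def2-TZVP//B3LYP-D3(BJ)/def2-SVP, in electronic energy in the gas phase, moves the barrier, counted from the minimum at the reactant end of the path, by 0.3 kcal/mol, which counts as about the same. Finally, going from B3LYP-D3(BJ)/def2-SVP to ωB97M-V/def2-TZVP//B3LYP-D3(BJ)/def2-SVP, in electronic energy in the gas phase, moves the barrier, counted from the minimum at the reactant end of the path, by 0.5 kcal/mol, which counts as about the same.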